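`C[C:4](=[CH2:3])/[CH:9]=[CH:5]/c1ccccc1.N#C[C:6]#[CH:8]>>C[C:4]1=[CH:9][C@@H:5](c2ccccc2)[CH:8]=[C:6](C#N)[CH2:3]1`

`C[Si](C)(C)/[CH:5]=[CH:9]/[C:4](C)=[CH2:3].N#C[C:6]#[CH:8]>>C[Si](C)(C)[C@@H:5]1[CH:9]=[C:4](C)[CH2:3][C:6](C#N)=[CH:8]1`

The two reactions drawn here belong to one class: read from left to right, each is a Diels-Alder reaction with an alkyne as the dienophile.

The phenyl member carries a phenyl group on C5 where the trimethylsilyl member carries a trimethylsilyl group, bound through its silicon atom, and this is the single change between the two drawings. In both members the diene is a chain of four carbons, C3, C4, C9 and C5, with the double bonds C3-C4 and C9-C5 joined by the single bond C4-C9. C3 is a terminal methylene, C4 bears a methyl group, C9 bears a hydrogen, and C5, the other terminus, bears a hydrogen and the varied group. The dienophile is one and the same molecule in both: an alkyne whose triple bond joins C6, which bears a cyano group, to C8, which bears a hydrogen. Two new bonds form, C3-C6 and C5-C8, and no bond breaks outright. C3-C4 and C9-C5 each drop to a single bond, C4-C9 rises to a double bond, and C6-C8 drops to a double bond. The varied group stands directly on C5, an atom that gains a bond to the alkyne. Each product is a six-membered ring of C3, C4, C9, C5, C8 and C6, with its double bonds at C4-C9 and C6-C8 and a methylene at C3. In that ring C5 is a saturated stereocentre, bearing a hydrogen and the phenyl or trimethylsilyl group.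

All barriers here are electronic energies in the gas phase; no structure is optimised anew for either level: the geometries are those of B3LYP-D3(BJ)/def2-SVP; no lower barrier is named where the two lie within 1.0 kcal/mol; a barrier means, for both members, the height above the separated molecules. The barriers at B3LYP-D3(BJ)/def2-SVP are 14.0 kcal/mol for the phenyl member and 14.0 kcal/mol for the trimethylsilyl member; to the tenth there is no gap: too close to call. At ωB97M-V/def2-TZVP, the phenyl member has a barrier of 18.7 kcal/mol and the trimethylsilyl member one of 20.3 kcal/mol; between the two lies a gap of 1.6 kcal/mol, the phenyl member being the lower. Between B3LYP-D3(BJ)/def2-SVP and ωB97M-V/def2-TZVP the two barriers move by +4.7 kcal/mol (the phenyl member) and +6.3 kcal/mol (the trimethylsilyl member); the gap between the two, counted as the trimethylsilyl member's barrier less the phenyl member's, changes from 0.0 kcal/mol to +1.6 kcal/mol, by 1.6 kcal/mol. With 215 pairs of 239 reactions of this class counted, barriers move by 5.9 kcal/mol in the median, gaps by 0.5 kcal/mol, each taken without its sign; in eight of ten pairs the gap moves by 1.0 kcal/mol at most; taken over the 138 pairs whose gap is called at B3LYP-D3(BJ)/def2-SVP: the same order at ωB97M-V/def2-TZVP in 113, the other order in 1, too close to call in 24; the class's count takes in this pair too. Where a further pair of the class comes in, take the gap at B3LYP-D3(BJ)/def2-SVP as the estimate of the gap at ωB97M-V/def2-TZVP, usually to within 1.0 kcal/mol; a single barrier is another matter: its median move, 5.9 kcal/mol, is at least twice the gap's, 0.5 kcal/mol; what is counted is what the change of level does to a pair's gap, not the error of either level. Worked on this pair: a move of 1.6 kcal/mol, beyond the allowance of 1.0 kcal/mol; and an order that cannot be called at B3LYP-D3(BJ)/def2-SVP is called at ωB97M-V/def2-TZVP: the lower barrier is the phenyl member's.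

How often such an estimate holds was counted on some computed cases of the class; for further cases it may hold less often.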